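`C[C:2](C)=[CH:5]F.CC(C)[C:3](=[O:7])[O:6][OH:10]>>C[C:2]1(C)[C@@H:5](F)[O:10]1.CC(C)[C:3]([OH:7])=[O:6]`

`C[C:2](C)=[CH:5]C(F)(F)F.CC(C)[C:3](=[O:7])[O:6][OH:10]>>C[C:2]1(C)[C@H:5](C(F)(F)F)[O:10]1.CC(C)[C:3]([OH:7])=[O:6]`

As drawn, from left to right, either reaction is an epoxidation of an alkene by a peracid (the Prilezhaev reaction).

The one change between the two structures is the group on C5: a fluorine atom in the fluoro member, a trifluoromethyl group, bonded through its carbon, in the trifluoromethyl member. That group sits directly on a reacting atom: C5 is one end of the alkene double bond, and it also carries one hydrogen. The other alkene carbon, C2, carries two methyl groups in both members.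

The partner is the same peracid in both, the peroxy acid of isobutyric acid: an isopropyl group on C3, C3 double-bonded to O7 and singly bonded to O6, O6 joined to O10, and O10 capped by H10.

The bond changes are the same for both members. O10 passes to the alkene: C2-O10 forms and C5-O10 forms. O10-O6 breaks and O10-H10 breaks. H10 ends up on O7, so H10-O7 forms. In the acid part, O6-C3 rises to a double bond and C3-O7 drops to a single bond. In the alkene part, C2-C5 drops to a single bond.

The products are an epoxide and isobutyric acid. The epoxide is a three-membered ring of two carbons and one oxygen, with the two methyl groups on one ring carbon and the changed group and a hydrogen on the other. In the acid, O6 is the carbonyl oxygen and O7 the hydroxyl oxygen bearing H10.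

Gaps of 1.0 kcal/mol or less are left uncalled; each structure is the one optimised in the gas phase, with the solvent model added by a single-point calculation; a barrier means, for both members, the height above the separated molecules; the numbers compared are electronic energies at B3LYP-D3(BJ)/def2-SVP.

For the fluoro member the barrier in the gas phase is 10.1 kcal/mol, for the trifluoromethyl member it is 13.2 kcal/mol: the fluoro member has the lower barrier, by 3.1 kcal/mol.

In a conductor-like polarizable continuum model of acetonitrile the calculation gives 7.7 kcal/mol for the fluoro member and 11.0 kcal/mol for the trifluoromethyl member; the fluoro member's is the lower by 3.3 kcal/mol.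

Set against the gas phase, the conductor-like model of acetonitrile moves the fluoro member's barrier by -2.4 kcal/mol and the trifluoromethyl member's by -2.2 kcal/mol; the gap between the two, counted as the trifluoromethyl member's barrier less the fluoro member's, changes from +3.1 kcal/mol to +3.3 kcal/mol, by 0.2 kcal/mol.

Across 539 counted pairs of 397 reactions in this class, barriers move by 1.7 kcal/mol in the median, gaps by 0.5 kcal/mol, each taken without its sign; in eight of ten pairs the gap moves by 1.3 kcal/mol at most; 380 of the pairs have a gap that is called in the gas phase: in the conductor-like model of acetonitrile the order is kept in 320 of these, turned round in 3 and too close to call in 57; the count takes in this pair too.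

If a further pair of this class is in question, the gap in the conductor-like model of acetonitrile is usually found within 1.3 kcal/mol of the gap in the gas phase; a barrier by itself moves by 1.7 kcal/mol in the median, at least twice as far as a gap (0.5 kcal/mol); these numbers are on the change of medium alone, not on how true the continuum model is.

The gap of this pair moves by 0.2 kcal/mol, which lies within the 1.3 kcal/mol that covers eight cases of ten; and the order stands: the lower barrier is the fluoro member's in the gas phase and in the conductor-like model of acetonitrile.

How often such an estimate holds was counted on some computed cases of the class; for further cases it may hold less often.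

B3LYP-D3(BJ)/def2-SVP puts the gas-phase barriers too low. On the same geometries ωB97M-V/def2-TZVP gives gas-phase barriers of 22.6 kcal/mol for the fluoro member and 26.5 kcal/mol for the trifluoromethyl member, though it may overshoot there.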